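Exam question: trace the step `FC(F)[C:6]#[N+:4][S-:8].C/[CH:3]=[N:7]/c1ccc(Cl)cc1>>C[C@H:3]1[C:6](C(F)F)=[N:4][S:8][N:7]1c1ccc(Cl)cc1` from the two reactants to the ring, and state where the transition state lies and how the two new bonds are timed.

Two bonds have to be made, and neither of them exists in the reactants: C6-C3 forms between the nitrile carbon and the imine carbon, and S8-N7 forms between the terminal sulfur and the imine nitrogen. In `FC(F)[C:6]#[N+:4][S-:8]` the chain runs from C6 through N4 to S8, and C6 carries the difluoromethyl group. In `C/[CH:3]=[N:7]/c1ccc(Cl)cc1` C3 and N7 are joined by a double bond; C3 carries the methyl group and N7 the chlorophenyl ring. Each partner thus brings two reacting atoms: C6 and S8 at the ends of the chain, C3 and N7 at the ends of the double bond. C3-N7 drops to a single bond, and C6-N4 is drawn as a triple bond on the left and as a double bond on the right. The product `C[C@H:3]1[C:6](C(F)F)=[N:4][S:8][N:7]1c1ccc(Cl)cc1` holds a five-membered ring. Its members, going round, are C3, C6, N4, S8 and N7.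

The step drawn here, read from left to right, is a 1,3-dipolar cycloaddition of a nitrile sulfide to an imine. This way round is computed here as a rival to the other one; whether partners of these two kinds take it in an experiment is not said here.

The two bonds to watch along the path are C6-C3 and S8-N7. Unless something else is named, an energy here is an electronic energy at B3LYP-D3(BJ)/def2-SVP in the gas phase, and a barrier is counted from the complex of the two partners. The charges are IAO charges and the bond orders are of Wiberg's kind, in the IAO basis.

Where does the transition state lie? The transition state comes at 27% of the stretch of the path in which the bonds change. At that saddle point the atoms to look at are C6 and C3 in one new bond, S8 and N7 in the other. 27% into the stretch of the path in which the bonds change, the electronic energy at B3LYP-D3(BJ)/def2-SVP in the gas phase stands at 12.4 kcal/mol above the complex of the two partners; C6-C3 is 2.07 Å long (bond order 0.36), S8-N7 is 2.81 Å long (0.20). The climb to this saddle point comes out in the calculation as a 12.4 kcal/mol barrier in electronic energy above the complex of the two partners at B3LYP-D3(BJ)/def2-SVP in the gas phase. Beside it stands a 17.4 kcal/mol barrier in electronic energy above the complex of the two partners at ωB97M-V/def2-TZVP//B3LYP-D3(BJ)/def2-SVP in the gas phase.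

How far have the two forming bonds come at the transition state? The two forming bonds have made 30% of their change in bond order at the transition state, on average: by that measure (under 40% early, over 60% late) it is early; where it lies on the way, in per cent of the stretch, is another measure. Which of the two new bonds has come further there? C6-C3 is further along than S8-N7 at the transition state. And do C6-C3 and S8-N7 change together or one after the other? Along the path C6-C3 changes before S8-N7. Along the path the bonds change in one stage.

Then the same pairs of atoms, C6 with C3 and S8 with N7, come up again on the far side of the saddle point. 75% into the stretch of the path in which the bonds change, the electronic energy at B3LYP-D3(BJ)/def2-SVP in the gas phase stands at 7.8 kcal/mol below the complex of the two partners; C6-C3 is 1.55 Å long (bond order 0.93), S8-N7 is 2.34 Å long (0.62). The point at 75% of that stretch is not the path's end: its energy stands 18.0 kcal/mol above the minimum at the product end of the path. For the step as a whole, the calculation gives a reaction energy in electronic energy between the minima at the two ends of the path at B3LYP-D3(BJ)/def2-SVP in the gas phase that comes to -25.8 kcal/mol. This step's reaction energy is better taken from ωB97M-V/def2-TZVP, which on the same geometries gives -37.9 kcal/mol.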